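Let us put the step on the board: `C1(=O)[C@@H](c2c([C@]3(CCCC(C)(C)C3)C)ccc(c2[C@@H](O1)O)[CH:2]=[O:6])C.[C@H]1([C:3](=O)[OH:5])[N:10]([C:7]2CCCC[CH:9]=2)CCC1>>[C@@H]1(/[N+:10](CCC1)=[C:7]1/CCCC[C@@H:9]1[C@@H:2]([OH:6])c1ccc([C@]2(CCCC(C)(C)C2)C)c2[C@@H](C)C(=O)O[C@H](c12)O)[C:3]([O-:5])=O`. Look at the substrate. C2 is an aldehyde carbon, doubly bonded to O6 and carrying one hydrogen, and it sits directly on the benzene ring. Now the cyclohexanone proline enamine. C9 is a ring carbon with one hydrogen, doubly bonded to C7 in the six-membered carbocycle. C7 carries N10, the nitrogen of the five-membered proline ring. The ring carbon next to N10 carries the carboxylic acid, with C3 as its carbon and O5 as the hydroxyl oxygen that bears H5.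

In kind, the step is an addition of a proline enamine to an aldehyde.

Between the two sides of the arrow, C2-C9 and O6-H5 form and H5-O5 breaks. C7-C9 turns into a single bond, N10-C7 rises to a double bond, and C2-O6 drops to a single bond.

What would one expect from these structures? The forecaster pictured a cyclic transition state with the acid delivering H5 to O6. The forecaster assumed that H5 would be in contact with O6 in the reactants. The forecaster judged that this relay should keep the barrier down because it would avoid a separate ion pair. The forecaster reasoned that C2-C9 should stay long at the transition state because the proton transfer alongside it would help that bond form. The forecaster reasoned that O6 should become strongly basic as C2-C9 forms. It expected H5-O5 to be clearly stretched beyond a normal acid hydroxyl.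

Two distances give us a scale for the proton: we note an H5-O5 separation of 0.98 Å at the path's start and an O6-H5 distance of 0.97 Å at the product end. Now we turn to the middle picture. The saddle point shows lengths of 2.01 Å for C2-C9 and 1.33 Å for O6-H5 and 1.10 Å for H5-O5 at the transition state. For the new carbon-carbon bond, the forecast of 2.00 Å for C2-C9 proved 0.01 Å too short. The guess of 1.20 Å for H5-O5 was 0.10 Å too long.

Lengths are one way to look at this, and bond orders are another. The Wiberg bond orders were computed with GFN2-xTB. The three bonds on the drawn list of changes carry a bond order of 0.43 for C2-C9 at the transition state, a bond order of 0.28 for O6-H5 and a bond order of 0.55 for H5-O5. And the enamine side? There we read a bond order of 1.30 for C7-C9 and a bond order of 1.41 for N10-C7. On the oxygen side, the carbonyl and the acid show a bond order of 1.36 for C2-O6 and a bond order of 1.27 for O5-C3.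

How high does all this stand? A neural network potential named OrbMol v2 yielded energies and geometries. Gas-phase electronic energy is meant, counted from the two partners' complex, unless noted. For this step we write down a barrier that comes to 18.3 kcal/mol. The blind guess of 12.0 kcal/mol for the barrier proved 6.3 kcal/mol too low. Last on the board is a reaction energy of -3.9 kcal/mol from one end of the path to the other. The path was traced from a single initial conformer. The potential aims to copy ωB97M-V in def2-TZVPD. The energy of the saddle point was lowered by three tenths of a kcal/mol, to match DFT on steps of this kind.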